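`O=[c:6]1[o:1][c:7](-c2ccc(F)cc2)[n:2][n:9]1C1CC1`

Start with the drawing. The reactant is a five-membered ring. C7 carries a para-fluorophenyl group, N9 carries a cyclopropyl group, and C6 carries the carbonyl oxygen that stands outside the ring. O1 links C6 to C7, N2 links C7 to N9, and N9 closes the ring back onto C6.

The step as drawn is `O=[c:6]1[o:1][c:7](-c2ccc(F)cc2)[n:2][n:9]1C1CC1>>O=[C:6]=[O:1].Fc1ccc([C:7]#[N+:2][N-:9]C2CC2)cc1`.

As drawn, from left to right, this step is a loss of carbon dioxide from a 1,3,4-oxadiazol-2(3H)-one to a nitrile imine.

Two ring bonds break, C7-O1 and N9-C6. C6, O1 and the carbonyl oxygen leave as carbon dioxide, and C6-O1 rises to a double bond. The other fragment keeps the fluorophenyl group on C7 and the cyclopropyl group on N9. On the right of the arrow, C7 is triple-bonded to N2, N2 carries a formal plus charge and N9 a formal minus charge.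

Breaking a ring apart like this raises plain questions for anyone planning to use it. How high is the saddle point above the reactant? How far does that figure move with the kind of energy quoted? What do other levels of theory make of the same geometries? And where does the step end up?

The setting, unless another is named: electronic energy, ωB97M-V/def2-TZVP//B3LYP-D3(BJ)/def2-SVP, the gas phase, with a barrier measured from the reactant at its lowest located minimum.

On that footing the calculation finds a 61.2 kcal/mol barrier above the reactant at its lowest located minimum, in electronic energy at ωB97M-V/def2-TZVP//B3LYP-D3(BJ)/def2-SVP in the gas phase.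

Zero-point energy is the vibrational energy a molecule keeps even at absolute zero. With that term included, the step has a 58.0 kcal/mol barrier above the reactant at its lowest located minimum, in electronic energy with zero-point energy at ωB97M-V/def2-TZVP//B3LYP-D3(BJ)/def2-SVP in the gas phase.

Enthalpy comes next, and here the step shows a 58.7 kcal/mol barrier above the reactant at its lowest located minimum, in enthalpy at ωB97M-V/def2-TZVP//B3LYP-D3(BJ)/def2-SVP in the gas phase.

Free energy is the figure a synthetic chemist tends to ask for, and the calculation places a 56.4 kcal/mol barrier above the reactant at its lowest located minimum, in free energy (harmonic, 1 atm) at ωB97M-V/def2-TZVP//B3LYP-D3(BJ)/def2-SVP in the gas phase on the step.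

Treating the low modes separately brings a 57.1 kcal/mol barrier above the reactant at its lowest located minimum, in free energy (low modes after Grimme, 1 atm) at ωB97M-V/def2-TZVP//B3LYP-D3(BJ)/def2-SVP in the gas phase.

The standard state is the last term to change: the harmonic treatment then has a 56.4 kcal/mol barrier above the reactant at its lowest located minimum, in free energy (harmonic, 1 M) at ωB97M-V/def2-TZVP//B3LYP-D3(BJ)/def2-SVP in the gas phase, and the low-mode treatment has a 57.1 kcal/mol barrier above the reactant at its lowest located minimum, in free energy (low modes after Grimme, 1 M) at ωB97M-V/def2-TZVP//B3LYP-D3(BJ)/def2-SVP in the gas phase.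

Now keep the geometries and change the method. The barrier in electronic energy above the reactant at its lowest located minimum in the gas phase, always with the saddle point and the minima on both sides as optimised at B3LYP-D3(BJ)/def2-SVP, comes to 55.3 kcal/mol at B3LYP-D3(BJ)/def2-SVP, 55.8 kcal/mol at B3LYP-D3(BJ)/6-31G(d), 52.1 kcal/mol at B3LYP-D3(BJ)/def2-TZVP, 62.7 kcal/mol at ωB97X-D/def2-SVP and 61.2 kcal/mol at ωB97M-V/def2-TZVP.

Each shift below is counted from the level that supplied the geometries.

Going from B3LYP-D3(BJ)/def2-SVP to B3LYP-D3(BJ)/6-31G(d)//B3LYP-D3(BJ)/def2-SVP, in electronic energy in the gas phase, moves the barrier, counted from the reactant at its lowest located minimum, by 0.5 kcal/mol: the two values count as about the same.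

Going from B3LYP-D3(BJ)/def2-SVP to B3LYP-D3(BJ)/def2-TZVP//B3LYP-D3(BJ)/def2-SVP, in electronic energy in the gas phase, lowers the barrier, counted from the reactant at its lowest located minimum, by 3.2 kcal/mol.

Going from B3LYP-D3(BJ)/def2-SVP to ωB97X-D/def2-SVP//B3LYP-D3(BJ)/def2-SVP, in electronic energy in the gas phase, raises the barrier, counted from the reactant at its lowest located minimum, by 7.4 kcal/mol.

That leaves the far end of the path, with carbon dioxide and the nitrile imine as the products.

The step has a 47.4 kcal/mol reaction energy between the minima at the two ends of the path, in electronic energy at ωB97M-V/def2-TZVP//B3LYP-D3(BJ)/def2-SVP in the gas phase.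

It also has a 41.3 kcal/mol reaction energy between the minima at the two ends of the path, in electronic energy at B3LYP-D3(BJ)/def2-SVP in the gas phase.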